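Notes on a double hydrogen transfer. The forecaster could see the structures, the list of bonds that change, the level and the medium. It could see no number from the calculation, and nothing of the transition state itself.

The reaction as drawn is `C[C:4](O)=[C:2](C)C.C[CH2:8][CH3:6]>>C[CH:8]=[CH2:6].C[CH:4](O)[CH:2](C)C`. Here partner A is `C[CH2:8][CH3:6]`, which bears H6, C6, C8 and H8, and partner B is `C[C:2](C)=[C:4](C)O`, which bears C2 and C4.

Read the labels before anything else. Partner A is a three-carbon chain with C8 in the middle and C6 at one end; H8 sits on C8 and H6 sits on C6. Partner B has a double bond between C4 and C2. C4 carries the hydroxyl group and one methyl group, and C2 carries two methyl groups. H8 leaves C8 for C4, and H6 leaves C6 for C2. So two bonds break, C8-H8 and C6-H6, and two new ones form, H8-C4 and H6-C2. Both hydrogens go the same way, from partner A to partner B, and no carbon-carbon bond forms between the partners. C8-C6 rises to a double bond and C4-C2 drops to a single bond. Counting around, C8, H8, C4, C2, H6 and C6 make a ring of six atoms.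

Now the forecast, which comes down to one barrier, one position on the path and two lengths. The forecaster reasoned that four strong bonds had to reorganise at once, with the new double bond as the sole compensation. The two hydrogens would also land on carbons that would end up tertiary, and that should push the barrier up further. The forecaster inferred its number for the barrier from these two points. The forecaster judged that the hydrogens lost by partner A would cost about as much as saturating C4-C2 would regain. The step should then be close to balanced in energy, so the transition state should sit near the middle of the path. It reasoned that C6-H6 and H6-C2 would be stretched to similar degrees at that point, and it guessed a length for each. The forecaster pictured neither bond as clearly intact or clearly made.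

Now the calculation, and the height of the climb comes first. Unless something else is named, an energy here is an electronic energy at ωB97M-V/def2-TZVP on geometries from B3LYP-D3(BJ)/def2-SVP in the gas phase, and a barrier is counted from the complex of the two partners. For a first figure the calculation has a 50.9 kcal/mol barrier in electronic energy above the separated molecules at B3LYP-D3(BJ)/def2-SVP in the gas phase. Next comes a 62.3 kcal/mol barrier in electronic energy above the complex of the two partners at ωB97M-V/def2-TZVP//B3LYP-D3(BJ)/def2-SVP in the gas phase. The blind forecast of 60.0 kcal/mol for the barrier in electronic energy above the complex of the two partners at ωB97M-V/def2-TZVP//B3LYP-D3(BJ)/def2-SVP in the gas phase came out 2.3 kcal/mol too low.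

Where does the climb go? What does each partner pay for its shape at the saddle point? The electronic distortion energy of partner B at B3LYP-D3(BJ)/def2-SVP in the gas phase, 25.0 kcal/mol, is smaller than that of partner A, 54.7 kcal/mol. Against that stands an electronic interaction energy of -28.9 kcal/mol between the two distorted partners at the transition state at B3LYP-D3(BJ)/def2-SVP in the gas phase.

Back to the geometry, and to H6 on its way between the two partners. On the C6 side, the path opens with C6-H6 measuring 1.10 Å at the reactant end of the path and passes through C6-H6 measuring 1.33 Å at the transition state. The forecast of 1.40 Å for C6-H6 came out 0.07 Å too long, which counts as a hit. H6 ends up on C2. Here the path ends with H6-C2 measuring 1.10 Å at the product end of the path and has passed through H6-C2 measuring 1.43 Å at the transition state. The forecast of 1.45 Å for H6-C2 came out 0.02 Å too long, which counts as a hit.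

H8 makes the same kind of trip, from C8 to C4. This hydrogen sits with C8-H8 measuring 1.43 Å and H8-C4 measuring 1.31 Å. C6-H6 at the transition state, 1.33 Å, is shorter than C8-H8, 1.43 Å.

Lengths leave open how far each bond has come, and that needs a second measure. For that measure, the bond orders are of Wiberg's kind, in the IAO basis and the charges are IAO charges, at B3LYP-D3(BJ)/def2-SVP. Take the two breaking bonds: C8-H8 has made 57% of its change in bond order at the transition state, and C6-H6 has made 45% of its change in bond order. Along the path C8-H8 and C6-H6 change together. Take the two forming bonds: H8-C4 has made 56% of its change in bond order at the transition state, and H6-C2 has made 44% of its change in bond order. Inside the ring, the carbon pairs carry a bond order of 1.32 for C8-C6 and a bond order of 1.23 for C4-C2.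

Charge moves as well: partner A has given up 0.14 e of charge at the transition state, and partner B has taken up 0.14 e of charge at the transition state. The carbon C4 carries 0.20 e on C4 at the reactant end of the path and 0.14 e on C4 at the transition state. In the frontier orbitals, the gap from the HOMO of partner A to the LUMO of partner B at B3LYP-D3(BJ)/def2-SVP, 9.9 eV, is larger than the gap from the HOMO of partner B to the LUMO of partner A at B3LYP-D3(BJ)/def2-SVP, 7.1 eV.

Across the four bonds the calculation has a synchronicity of 0.92 at the transition state. Along the path the bonds change in one stage. On average the four forming and breaking bonds stand at 51% of their change in bond order at the transition state. The blind forecast that the transition state would be central holds: the transition state is central.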